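I start from the drawing: `FC(F)(F)[C:7](=[NH:5])[O:2][CH2:4]/[CH:1]=[CH:9]\C1CCCC1>>FC(F)(F)[C:7]([NH:5][C@@H:9](C1CCCC1)[CH:1]=[CH2:4])=[O:2]`. C7 carries the trifluoromethyl group, a double bond to N5 and a single bond to O2. O2 sits on the methylene carbon C4. C4 is joined to C1, and C1 is double-bonded to C9. C9 carries the cyclopentyl ring, and the alkene is cis.

As drawn, from left to right, this step is a [3,3]-sigmatropic rearrangement of an allylic imidate to an amide (the Overman type).

So N5-C9 forms and O2-C4 breaks. C7-O2 rises to a double bond. N5-C7 drops to a single bond. C4-C1 rises to a double bond. C1-C9 drops to a single bond. At the transition state the reacting atoms form a ring of six atoms, a chair.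

Now the forecast from the structures alone. The forecaster reasoned that the trifluoromethyl group would weaken the push of N5. It reasoned that the same group would help O2 carry negative charge as O2-C4 loosens. The forecaster expected the cyclopentyl group to help C9 carry positive charge. It thought the cis alkene would add a penalty in the chair. The forecaster argued that the amide should be far more stable than the imidate. It expected the trifluoromethyl group to reinforce that. It expected a small loss from the alkene turning terminal. The forecaster concluded that the step should run clearly downhill.

I need a convention before any energy. What follows is electronic energy at ωB97M-V/def2-TZVP on geometries from B3LYP-D3(BJ)/def2-SVP in the gas phase wherever nothing else is named, with each barrier counted from the reactant at its lowest located minimum. I take the bare climb first, and the calculation finds a 35.2 kcal/mol barrier in electronic energy above the reactant at its lowest located minimum at ωB97M-V/def2-TZVP//B3LYP-D3(BJ)/def2-SVP in the gas phase.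

The blind forecast of 28.0 kcal/mol for the barrier in electronic energy above the reactant at its lowest located minimum at ωB97M-V/def2-TZVP//B3LYP-D3(BJ)/def2-SVP in the gas phase came out 7.2 kcal/mol too low.

I commit to that saddle point and change the kind of energy. Zero-point energy is the energy of vibration that every molecule keeps even in its lowest state. With that term I have a 34.1 kcal/mol barrier in electronic energy with zero-point energy above the reactant at its lowest located minimum at ωB97M-V/def2-TZVP//B3LYP-D3(BJ)/def2-SVP in the gas phase. Enthalpy is next, and I write down a 33.5 kcal/mol barrier in enthalpy above the reactant at its lowest located minimum at ωB97M-V/def2-TZVP//B3LYP-D3(BJ)/def2-SVP in the gas phase. Then free energy, where I get a 37.7 kcal/mol barrier in free energy (harmonic, 1 atm) above the reactant at its lowest located minimum at ωB97M-V/def2-TZVP//B3LYP-D3(BJ)/def2-SVP in the gas phase. The low modes deserve their own line, which holds a 35.9 kcal/mol barrier in free energy (low modes after Grimme, 1 atm) above the reactant at its lowest located minimum at ωB97M-V/def2-TZVP//B3LYP-D3(BJ)/def2-SVP in the gas phase. The standard state comes next, with a 37.7 kcal/mol barrier in free energy (harmonic, 1 M) above the reactant at its lowest located minimum at ωB97M-V/def2-TZVP//B3LYP-D3(BJ)/def2-SVP in the gas phase. Its partner with the low modes treated is a 35.9 kcal/mol barrier in free energy (low modes after Grimme, 1 M) above the reactant at its lowest located minimum at ωB97M-V/def2-TZVP//B3LYP-D3(BJ)/def2-SVP in the gas phase.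

Now I hold the geometries still and change the level.

Keeping the structures of the saddle point and of the minima on both sides as B3LYP-D3(BJ)/def2-SVP gave them, the barrier in electronic energy above the reactant at its lowest located minimum in the gas phase is 29.1 kcal/mol at B3LYP-D3(BJ)/def2-SVP, 37.4 kcal/mol at M06-2X/def2-TZVP, 34.1 kcal/mol at ωB97X-D/6-311+G(d,p) and 35.2 kcal/mol at ωB97M-V/def2-TZVP. I set two of these against the level of the geometries. In electronic energy in the gas phase, the change from B3LYP-D3(BJ)/def2-SVP to M06-2X/def2-TZVP//B3LYP-D3(BJ)/def2-SVP raises the barrier, counted from the reactant at its lowest located minimum, by 8.3 kcal/mol. Also, in electronic energy in the gas phase, the change from B3LYP-D3(BJ)/def2-SVP to ωB97X-D/6-311+G(d,p)//B3LYP-D3(BJ)/def2-SVP raises the barrier, counted from the reactant at its lowest located minimum, by 5.0 kcal/mol.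

Last, I ask where the step leads. The path ends with a reaction energy of -23.2 kcal/mol in electronic energy between the minima at the two ends of the path at ωB97M-V/def2-TZVP//B3LYP-D3(BJ)/def2-SVP in the gas phase. I also note a reaction energy of -23.6 kcal/mol in electronic energy between the minima at the two ends of the path at B3LYP-D3(BJ)/def2-SVP in the gas phase. The separated molecules have a reaction energy of -17.4 kcal/mol in electronic energy between the separate, relaxed molecules of the two sides at ωB97M-V/def2-TZVP//B3LYP-D3(BJ)/def2-SVP in the gas phase.

The blind forecast of -17.0 kcal/mol for the reaction energy in electronic energy between the separate, relaxed molecules of the two sides at ωB97M-V/def2-TZVP//B3LYP-D3(BJ)/def2-SVP in the gas phase came out 0.4 kcal/mol too high, which counts as a hit.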